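`CC(=O)O[C@:2]1(C)[CH2:5][CH:1]=[N:9]1>>CC(=O)O/[C:2](C)=[N:9]/[CH:1]=[CH2:5]`

`C[C@@:2]1(C#N)[CH2:5][CH:1]=[N:9]1>>C/[C:2](C#N)=[N:9]\[CH:1]=[CH2:5]`

One class holds both reactions shown: taken from left to right as drawn, either one is a four-electron ring opening of a 1-azetine.

In both reactions the left-hand side is a four-membered ring of C2, C5, C1 and N9, and the right-hand side is an open chain running C5, C1, N9, C2. The C5-C2 bond breaks, so the ring is gone on the right-hand side. C5-C1 rises to a double bond and N9-C2 rises to a double bond, while C1-N9 drops to a single bond. The one group that is changed stands on C2: an acetoxy group in the acetoxy member, bonded through its single-bonded oxygen, and a cyano group in the cyano member, bonded through its carbon. On the left-hand side this group sits on C2, an end of the C5-C2 bond that breaks. On the right-hand side it sits on the same atom, the carbon of the N9-C2 double bond, three bonds away from C5.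

Right-hand side less left-hand side, taken between the reactant and the product, each at its lowest located minimum: that is either member's reaction energy; which member has the lower, that is the more negative, reaction energy is said only for differences above 1.0 kcal/mol; the four reaction energies are electronic energies, computed for the gas phase; the same structures, those optimised at B3LYP-D3(BJ)/def2-SVP, are used at both levels. For the reaction energy at M06-2X/def2-TZVP the calculation returns -6.9 kcal/mol for the acetoxy member and -4.9 kcal/mol for the cyano member; the acetoxy member's reaction energy is the lower of the two, by 2.0 kcal/mol. The reaction energies at ωB97M-V/def2-TZVP are -4.7 kcal/mol (the acetoxy member) and -2.5 kcal/mol (the cyano member), so that the acetoxy member lies 2.2 kcal/mol lower. The cyano member's reaction energy less the acetoxy member's equals the energy of an exchange on paper, in which the cyano member's reaction runs forwards and the acetoxy member's backwards. The shifts from M06-2X/def2-TZVP to ωB97M-V/def2-TZVP are +2.2 kcal/mol (the acetoxy member) and +2.4 kcal/mol (the cyano member); the difference between the two changes by 0.2 kcal/mol, from +2.0 kcal/mol to +2.2 kcal/mol. For this class the count runs over 399 pairs, which draw on 336 reactions: a pair's difference changes by a median of 0.2 kcal/mol, against 2.1 kcal/mol for a reaction energy alone, both as sizes; in eight pairs out of ten the change is 0.6 kcal/mol or less; for the 296 pairs that can be ranked at M06-2X/def2-TZVP, the ranking at ωB97M-V/def2-TZVP is the same in 273, reversed in none and too close to call in 23; that count includes this pair. In the case of one more pair from this class, take the difference as it stands at M06-2X/def2-TZVP and use that value at ωB97M-V/def2-TZVP: eight pairs out of ten stay within 0.6 kcal/mol; the lower member stays the lower in 273 of 296 pairs that can be ranked; for a single reaction energy the median shift is 2.1 kcal/mol, two times the difference's 0.2 kcal/mol or more; the 0.6 kcal/mol reflects how the differences scatter, not how accurate either level is. Held against that rule, this pair's difference changes by 0.2 kcal/mol, within the rule's 0.6 kcal/mol; at M06-2X/def2-TZVP as at ωB97M-V/def2-TZVP, the lower reaction energy belongs to the acetoxy member.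

How often such an estimate holds was counted on some computed cases of the class; for further cases it may hold less often.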